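`C[C:2](=[O:6])[O:8][CH2:7][CH:9]1CCCC1`

Bonds to track here: H9-O6, H9-C9 and C7-O8, all in `C[C:2](=[O:6])[O:8][CH2:7][CH:9]1CCCC1>>C[C:2]([OH:6])=[O:8].C1CC[C:9](=[CH2:7])C1`. As drawn, from left to right, this step is an ester pyrolysis (syn elimination of an acid from a carboxylic or carbonic ester). On the left stands one molecule, the acetate ester of cyclopentylmethanol. On the right stand two: acetic acid and methylenecyclopentane. H9-O6 is the new bond on the product side; H9-C9 and C7-O8 are gone. H9 passes from C9 to O6, and C7 loses its bond to O8, the oxygen that links it to C2 in the ester. C9-C7 rises to a double bond, and that is the alkene of methylenecyclopentane, with C7 as its methylene end. O8-C2 rises to a double bond and C2-O6 drops to a single bond. The two oxygens trade roles: in the ester O6 is the carbonyl oxygen and O8 the bridging one; in the acid O6 is the hydroxyl oxygen, carrying the former H9, and O8 the carbonyl oxygen. At the transition state the reacting atoms H9, O6, C2, O8, C7 and C9 form a ring of six atoms. C9 belongs to a five-membered carbon ring and carries H9 and C7 beside its two ring neighbours. C7 is a methylene carbon between C9 and O8. C2 carries a methyl group beside its two oxygens. Both levels are run on one set of geometries, from B3LYP-D3(BJ)/def2-SVP; the energies are electronic, in the gas phase; a reaction energy is the difference between the separate, relaxed molecules of the two sides. From B3LYP-D3(BJ)/def2-SVP to B3LYP-D3(BJ)/def2-TZVP this step's reaction energy goes from 17.6 kcal/mol to 12.4 kcal/mol: the reaction energy shifts by -5.2 kcal/mol. For this class (220 counted steps), the median shift is -5.3 kcal/mol and eight of ten fall between -6.3 kcal/mol and -4.7 kcal/mol; among those counted, this step lies inside that span. For a further step in this class, take 5.3 kcal/mol off the value at B3LYP-D3(BJ)/def2-SVP, and the result estimates that step's reaction energy at B3LYP-D3(BJ)/def2-TZVP, with a margin of 1.0 kcal/mol, as far as that span reaches from the median; the margin is on the shift between the two levels alone, not on how accurate either level is. Worked on this step, 17.6 kcal/mol less 5.3 kcal/mol makes 12.3 kcal/mol, against 12.4 kcal/mol at B3LYP-D3(BJ)/def2-TZVP; the difference, 0.1 kcal/mol, is inside the margin.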